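Which bonds are made and broken in `[H]/[N:2]=[CH:3]/[CH:1]=[C:10]=[NH:6].C=[CH2:9]>>[H]/[N:6]=[C:10](/[CH:1]=[CH:3]\[NH2:2])[CH:9]=C`, and what does the barrier of this step say for a next step of its class? The steps classed with this one are steps that start from two molecules, taken from a public data set and computed anew; they share one pattern of bonds with it: a carbon-carbon bond forms, a hydrogen-nitrogen bond forms, a carbon-hydrogen bond breaks, a carbon-carbon single bond becomes a double bond, a carbon-carbon double bond becomes a single bond and a carbon-nitrogen double bond becomes a single bond. For the class it counts which bonds change and which of them share an atom, nothing else in the molecules; no member has more than 9 non-hydrogen atoms. The bonds to be made are C10-C9 and N2-H9; the bond to be broken is C9-H9. One molecule, `[H]/[N:2]=[CH:3]/[CH:1]=[C:10]=[NH:6]`, is a ketenimine with an imine group on C1. Its open chain has five non-hydrogen atoms: N2 carries one hydrogen and is double-bonded to C3; C3 bears one hydrogen and is singly bonded to C1; C1 bears one hydrogen and is double-bonded to C10; C10 bears no hydrogen and is double-bonded to N6 as well; N6 carries one hydrogen. The other molecule, `C=[CH2:9]`, is ethene: C9 bears two hydrogens, H9 among them, and is double-bonded to a methylene end. H9 passes from C9 to N2, while C9 attaches to C10. In the same step N2-C3 drops to a single bond, C1-C3 rises to a double bond and C10-C1 drops to a single bond. At the saddle point C10, C9, H9, N2, C3 and C1 form a ring of six atoms, and N6 lies outside it. In the product C10 bears a vinyl group, and N2 is an amino nitrogen holding the former H9. Barriers from the separated molecules, in electronic energy, in the gas phase, on geometries optimised at B3LYP-D3(BJ)/def2-SVP. This step's barrier is 36.3 kcal/mol at M06-2X/def2-TZVP and 36.9 kcal/mol at ωB97M-V/def2-TZVP: it moves by +0.6 kcal/mol. The 51 steps of its class computed alike show +0.7 kcal/mol in the median for that change, eight of ten between -0.1 kcal/mol and +1.1 kcal/mol: this step lies inside that span. The class moves by +0.7 kcal/mol in the median, by less than its allowance; on a single step the median may help or not; for a next step computed alike expect the barrier at ωB97M-V/def2-TZVP within 0.8 kcal/mol of its barrier at M06-2X/def2-TZVP plus the class's median: eight of ten or more of the counted steps lay inside. Left as it stands, this step's 36.3 kcal/mol at M06-2X/def2-TZVP lies 0.6 kcal/mol from its barrier at ωB97M-V/def2-TZVP; with the median added the sum reads 37.0 kcal/mol and misses by 0.1 kcal/mol: within the allowance. The 51 steps counted include this step.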